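`CC(C)[N+:5]([BH-:4](C)C)=[CH2:1]>>CC(C)[N:5]([B:4](C)C)[CH3:1]`

`CC(=O)OC[N+:5]([BH-:4](C)C)=[CH2:1]>>CC(=O)OC[N:5]([B:4](C)C)[CH3:1]`

The two reactions drawn here belong to one class: read from left to right, each is a hydride shift from boron to carbon in the Lewis adduct of a borane and an imine.

Both reactions share one reacting core: a methylene carbon, C1, is doubly bonded to a nitrogen, N5, and N5 is singly bonded to a boron, B4, which also carries two methyl groups and one hydrogen, H4. As drawn, N5 bears a positive formal charge and B4 a negative one, and each reactant has no net charge. In the isopropyl member and the acetoxymethyl member alike, H4-C1 forms, B4-H4 breaks, and C1-N5 drops to a single bond. The one group that is changed is the third substituent on N5. In the isopropyl member it is an isopropyl group, attached through the carbon that bears two methyl groups. In the acetoxymethyl member it is an acetoxymethyl group, a methylene carbon that links N5 to the ester oxygen of an acetate. This group stands on the atom next to both C1 and B4, and its own bond to N5 neither forms nor breaks. Each product has no formal charges: C1 is now a methyl group on N5, and B4 has three bonds, two to its methyl groups and one to N5, which retains its varied group.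

A gap is called only where it is larger than 1.0 kcal/mol; either member's barrier starts from the reactant at its lowest located minimum; all barriers here come from one level, B3LYP-D3(BJ)/def2-SVP, in the gas phase; the geometries come from B3LYP-D3(BJ)/def2-SVP for both kinds of energy, the harmonic frequencies from the same level; the zero-point-corrected energy is the electronic energy plus the zero-point energy of the harmonic vibrations.

In electronic energy one finds a barrier of 29.2 kcal/mol for the isopropyl member and of 25.4 kcal/mol for the acetoxymethyl member, a gap of 3.8 kcal/mol with the acetoxymethyl member as the lower.

For the isopropyl member the barrier in the zero-point-corrected energy is 27.8 kcal/mol, for the acetoxymethyl member it is 24.4 kcal/mol; the gap is 3.4 kcal/mol, and the lower barrier is the acetoxymethyl member's.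

With the change of the kind of energy the isopropyl member's barrier moves by -1.4 kcal/mol and the acetoxymethyl member's by -1.0 kcal/mol; the acetoxymethyl member's barrier less the isopropyl member's makes a gap of -3.8 kcal/mol before the change and of -3.4 kcal/mol after, a move of 0.4 kcal/mol.

Taking the counted pairs of the class together, 130 pairs of 95 reactions, the sizes of the moves have these medians: 1.4 kcal/mol for a barrier, 0.2 kcal/mol for a gap; for eight of ten gaps the move is 0.4 kcal/mol or less; the order that is called in electronic energy, in 83 pairs, stands in the zero-point-corrected energy in 80, is turned round in none and is too close to call in 3; the count takes in this pair too.

When a further pair of the class is taken up, the estimate of the gap in the zero-point-corrected energy is the gap in electronic energy, to within 0.4 kcal/mol in eight cases of ten; a single barrier is another matter: its median move, 1.4 kcal/mol, is at least twice the gap's, 0.2 kcal/mol; these numbers leave aside how near the harmonic treatment comes to the truth.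

Here the gap moves by 0.4 kcal/mol, which is within the allowance of 0.4 kcal/mol; and the order stands: the lower barrier is the acetoxymethyl member's in electronic energy and in the zero-point-corrected energy.

How often such an estimate holds was counted on some computed cases of the class; for further cases it may hold less often.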